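I have to estimate this step from its structures: which bonds change, and how far does its barrier depend on the calculation behind it?

Start with the groups on and next to the reacting atoms in the reaction as drawn, `CO[CH2:6][C@H:3](C)[O:8][C:2](SC)=[S:9]>>CO/[CH:6]=[CH:3]\C.CS[C:2](=[O:8])[SH:9]`. As drawn, from left to right, this step is a Chugaev elimination.

The reactant is built on a short carbon chain. C3 is a stereocentre: it bears one hydrogen, a methyl group, O8 and C6. Its neighbour C6 is a methylene carbon, with two hydrogens, H6 among them, and a methoxy group. O8 links C3 to C2, and C2 carries a methylthio group and a double bond to S9. Follow the bonds from S9 and you pass C2, O8, C3 and C6 and arrive at H6, all within the one molecule.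

Now the changes. S9 takes H6 from C6: H6-S9 forms and H6-C6 breaks. C3-O8 breaks too, and that separates the molecule into two. C6-C3 rises to a double bond, O8-C2 rises to a double bond, and C2-S9 drops to a single bond. At the saddle point the reacting atoms form a ring of six atoms.

The products are an alkene, drawn cis, with the methoxy group on C6 and the methyl group on C3, and a second molecule in which C2 holds O8 as a carbonyl oxygen, the methylthio group, and S9 bearing the former H6. C3 is a stereocentre no longer.

On geometries from B3LYP-D3(BJ)/def2-SVP throughout: electronic energies in the gas phase, with barriers from the reactant at its lowest located minimum. 36.6 kcal/mol at B3LYP-D3(BJ)/def2-SVP, 34.6 kcal/mol at B3LYP-D3(BJ)/def2-TZVP: this step's barrier moves by -2.0 kcal/mol between the two. Among the 105 steps of its class computed alike the median move is -1.6 kcal/mol; between -2.3 kcal/mol and -1.0 kcal/mol lie eight of ten: this step lies inside that span. Add the class's median to a barrier at B3LYP-D3(BJ)/def2-SVP: in eight of ten or more of these steps the sum lay within 0.7 kcal/mol of the barrier at B3LYP-D3(BJ)/def2-TZVP; on a next step of the class allow for as much. On this step itself 36.6 kcal/mol with the median added gives 35.0 kcal/mol, 0.4 kcal/mol from the 34.6 kcal/mol at B3LYP-D3(BJ)/def2-TZVP: within that allowance; with nothing added the two barriers lie 2.0 kcal/mol apart; this step is one of the 105 steps counted. On the same geometries the more reliable ωB97M-V/def2-TZVP gives this step a barrier of 42.9 kcal/mol.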